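Seeing `CO/[CH:5]=[C:1](C)/[CH:3]=[CH:2]\[CH3:8]>>CO[CH2:5]/[C:1](C)=[CH:3]\[CH:2]=[CH2:8]`, the forecaster thought first of the reach of the chain. It reasoned that the arrangement about C2-C3 would bring C8 and C5 close enough for H8 to pass between them.

As drawn, from left to right, this step is a [1,5]-sigmatropic hydrogen shift.

The drawing itself settles which atoms are involved. The reactant carries its methoxy group on C5 and a methyl group on C1, while C8 is the terminal methyl carbon attached to C2. The chain between the two ends of the migration runs through C8, C2, C3, C1 and C5. H8-C8 breaks and H8-C5 forms. In the same step C8-C2 rises to a double bond, C3-C1 rises to a double bond, C2-C3 drops to a single bond and C1-C5 drops to a single bond. The drawn product holds a saturated C5 that bears the methoxy group and H8, and a terminal double bond at C8.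

From these structures the forecaster went on to the height of the climb. It argued that the barrier should come from the long travel of the hydrogen and from the puckering that the chain would need. The forecaster assumed that substituents would modulate this only modestly. The methyl group on C1 was thought to be a spectator. The forecaster argued that the step would give up the stabilization of the methoxy-bearing double bond for a simple terminal diene. It judged that the two ends of the path would lie close in energy, and it inferred that the transition state should stand near the midpoint. The forecaster concluded that the transition state would be central, and it guessed a figure for the barrier on the same reasoning. The forecaster pictured H8 shared between the two carbons, with both partial bonds stretched well beyond a normal carbon-hydrogen bond. It reasoned that the bond to C8 should be slightly shorter than the forming bond to C5, since the product side would not be strongly favoured.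

The account of the calculation begins with the energies. The setting, unless another is named: electronic energy with zero-point energy, ωB97M-V/def2-TZVP//B3LYP-D3(BJ)/def2-SVP, the gas phase, with a barrier measured from the reactant at its lowest located minimum. The step as a whole carries a reaction energy that comes to 2.0 kcal/mol between the reactant and the product, each at its lowest located minimum, in electronic energy with zero-point energy at ωB97M-V/def2-TZVP//B3LYP-D3(BJ)/def2-SVP in the gas phase. Two further media come in next. The barrier, counted from the reactant at its lowest located minimum, moves by 0.2 kcal/mol on the way from the gas phase into the SMD (solvation model based on density) continuum model of acetonitrile, at B3LYP-D3(BJ)/def2-SVP, in electronic energy: the two values count as about the same. The barrier, counted from the reactant at its lowest located minimum, moves by 0.0 kcal/mol on the way from the gas phase into the SMD (solvation model based on density) continuum model of toluene, at B3LYP-D3(BJ)/def2-SVP, in electronic energy: the two values count as about the same. The height of the saddle point itself comes after these. Level after level on the same structures (the saddle point and the minima on both sides, from B3LYP-D3(BJ)/def2-SVP), the barrier in electronic energy with zero-point energy above the reactant at its lowest located minimum in the gas phase reads 32.0 kcal/mol at B3LYP-D3(BJ)/def2-SVP, 33.2 kcal/mol at B3LYP-D3(BJ)/6-31G(d), 34.4 kcal/mol at M06-2X/6-311+G(d,p), 34.2 kcal/mol at ωB97X-D/6-311+G(d,p) and 34.7 kcal/mol at ωB97M-V/def2-TZVP. The blind forecast of 35.0 kcal/mol for the barrier in electronic energy with zero-point energy above the reactant at its lowest located minimum at ωB97M-V/def2-TZVP//B3LYP-D3(BJ)/def2-SVP in the gas phase lies 0.3 kcal/mol over the calculated value and counts as a hit.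

The shape of the route is the next matter. The path has a single stage, and its saddle point carries a single imaginary frequency of 1569i cm-1. By bond order is meant the Wiberg bond order in the IAO basis, by charge the IAO charge, at B3LYP-D3(BJ)/def2-SVP. How far have the bonds moved at that saddle point? The carbon chain has C8-C2 with a bond order of 1.39 at the transition state and C3-C1 with a bond order of 1.45. The two bonds drawn double in the reactant appear as C2-C3 with a bond order of 1.45 and C1-C5 with a bond order of 1.28. The two bonds to the migrating atom appear as H8-C8 with a bond order of 0.45 and H8-C5 with a bond order of 0.46. Expressed as progress, H8-C8 stands at 53% of its change in bond order, and H8-C5 stands at 49% of its change in bond order. On average the two forming and breaking bonds stand at 51% of their change in bond order. As for the position of the saddle point on the path, the blind forecast that the transition state would be central holds: this is a central transition state.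

The relation between the two bonds to the migrating atom can be stated in two ways. H8-C8 and H8-C5 are about equally far along at the transition state, and along the path H8-C8 and H8-C5 change together. The motion at the saddle point gives a further view of the same pair. Of the stretching of the two forming and breaking bonds in the imaginary mode, H8-C5 makes up 52%, and of the stretching of the two forming and breaking bonds in the imaginary mode, H8-C8 makes up 48%. The charges can be read atom by atom, each beside its value in the reactant. For the migrating atom the path has H8 with a charge of 0.13 e at the reactant end of the path and H8 with a charge of 0.12 e at the transition state. The carbon that gives it up has C8 with a charge of -0.39 e at the reactant end of the path and C8 with a charge of -0.35 e at the transition state.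

The remaining question concerns the lengths of the two partial bonds. On the side of the bond that breaks, the optimised structures have H8-C8 measuring 1.10 Å at the reactant end of the path and H8-C8 measuring 1.45 Å at the transition state. The forecast of 1.40 Å for H8-C8 is 0.05 Å shorter than the calculated value and counts as a hit. The bond that forms has H8-C5 measuring 1.11 Å at the product end of the path and H8-C5 measuring 1.44 Å at the transition state. The forecast of 1.45 Å for H8-C5 is 0.01 Å longer than the calculated value and counts as a hit.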